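How high is the pass between the two sides of `C[CH:2](C)C[CH3:9].[H]/[N:5]=[N:3]/N>>C[C:2]1(C)C[CH2:9]1.N[NH:3][NH2:5]`?

Which molecule brings what? Partner A is `[CH3:9]C[CH:2](C)C`, which bears C2, H9, H2 and C9, and partner B is `[H]/[N:5]=[N:3]/N`, which bears N3 and N5. In the drawn structure, C2 carries two methyl groups and a methylene group, and that methylene links C2 to C9, the terminal methyl carbon. On the other molecule, N3 carries the amino group and N5 carries one hydrogen.

What has to change? C2-H2 and C9-H9 break, N3-H2 and N5-H9 form, and C2-C9 forms, so a ring of three atoms closes on the carbon skeleton. N3-N5 drops to a single bond.

Does all of this happen in one passage, or does an intermediate lie between the two sides? The path runs in one stage.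

What does the saddle point look like? At the transition state the reacting atoms form a ring of six atoms: C2, H2, N3, N5, H9 and C9. The optimised structure has C2-C9 at 2.24 Å and N3-H2 at 1.14 Å and N5-H9 at 1.15 Å and C2-H2 at 1.54 Å and C9-H9 at 1.58 Å at the transition state. The two bonds that break start out with a C2-H2 distance of 1.11 Å at the reactant end of the path and a C9-H9 distance of 1.10 Å. The three new bonds finish with a C2-C9 distance of 1.51 Å at the product end of the path, an N3-H2 distance of 1.02 Å and an N5-H9 distance of 1.02 Å.

How far has each bond come? For this question, the charges are IAO charges and the bond orders are of Wiberg's kind, in the IAO basis, at B3LYP-D3(BJ)/def2-SVP. On the carbon skeleton, C2-H2 stands at 72% of its change in bond order at the transition state, and C9-H9 stands at 69% of its change in bond order. On the nitrogen atoms, N3-H2 stands at 71% of its change in bond order, and N5-H9 stands at 69% of its change in bond order. For the ring bond, C2-C9 stands at 38% of its change in bond order.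

Is the ring bond keeping up with the hydrogens? At the transition state, C2-C9 is less advanced than C2-H2, and N3-H2 is further along than C2-C9 at the transition state. Do the two hydrogens move as a pair? Along the path C2-H2 and C9-H9 change together, and along the path N3-H2 and N5-H9 change together.

Where does the saddle point lie between the two ends? On average the several forming and breaking bonds stand at 64% of their change in bond order at the transition state, and this is a late transition state.

Which partner gives up electrons on the way there? Partner A has given up 0.27 e of charge at the transition state, and partner B has taken up 0.27 e of charge at the transition state.

Now the height of the pass. What follows is electronic energy at ωB97M-V/def2-TZVP on geometries from B3LYP-D3(BJ)/def2-SVP in the gas phase wherever nothing else is named, with each barrier counted from the separated molecules. As computed, keeping the structures of the saddle point and of the minima on both sides as B3LYP-D3(BJ)/def2-SVP gave them, the barrier in electronic energy above the separated molecules in the gas phase is 87.5 kcal/mol at B3LYP-D3(BJ)/def2-SVP, 98.0 kcal/mol at M06-2X/def2-TZVP and 99.6 kcal/mol at ωB97M-V/def2-TZVP.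

What does it cost to bend each partner into shape? The electronic distortion energy of partner B at B3LYP-D3(BJ)/def2-SVP in the gas phase, 14.3 kcal/mol, is smaller than that of partner A, 109.2 kcal/mol. In the balance of the saddle point, the 109.2 kcal/mol of electronic energy to distort partner A, the 14.3 kcal/mol of electronic energy to distort partner B and the electronic interaction energy of -36.0 kcal/mol between them add up to the barrier of 87.5 kcal/mol in electronic energy above the separated molecules at B3LYP-D3(BJ)/def2-SVP in the gas phase.

Where does the step end? The calculation closes it with a reaction energy in electronic energy between the separate, relaxed molecules of the two sides at ωB97M-V/def2-TZVP//B3LYP-D3(BJ)/def2-SVP in the gas phase that comes to 25.6 kcal/mol.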